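Notes to self, bonds to make and break in `CS(=O)(=O)[N:2]=[N+:4]=[N-:6].C/[CH:3]=[CH:9]\CC#N>>CS(=O)(=O)[N:2]1[N:4]=[N:6][C@H:3](C)[C@@H:9]1CC#N`: N2-C9 forms and N6-C3 forms. That is the whole list of new bonds. No bond breaks outright. C9-C3 drops to a single bond, and N2-N4 drops to a single bond. The azide chain runs N2, N4, N6, with the sulfonyl group on N2, and N6 is the bare terminal nitrogen. The alkene is C3 and C9, drawn cis, with a methyl group on C3 and the cyanomethyl arm on C9. Reading the labels, the sulfonyl-bearing nitrogen joins the carbon with the arm, and the terminal nitrogen joins the carbon with the methyl. The product is a five-membered ring of N2, N4, N6, C3 and C9. The step drawn here, read from left to right, is a 1,3-dipolar cycloaddition of an azide to an alkene.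

What I want pinned down for later: how high is the climb to the saddle point, where does the count start, and what does the number do when the level changes on the same geometries? One saddle point can carry several correct numbers, and each needs its convention stated. The setting, unless another is named: electronic energy, ωB97M-V/def2-TZVP//B3LYP-D3(BJ)/def2-SVP, the gas phase, with a barrier measured from the separated molecules. The calculation gives the step a barrier that comes to 17.5 kcal/mol above the separated molecules, in electronic energy at ωB97M-V/def2-TZVP//B3LYP-D3(BJ)/def2-SVP in the gas phase.

That count starts from two molecules apart from each other. The path itself begins at the minimum where the two partners sit as a complex, and this minimum is a starting point of its own. Counted from that complex, the step has a barrier that comes to 23.9 kcal/mol above the complex of the two partners, in electronic energy at ωB97M-V/def2-TZVP//B3LYP-D3(BJ)/def2-SVP in the gas phase. Next, the distance between the two zeros. Counted from the complex of the two partners the barrier in electronic energy at B3LYP-D3(BJ)/def2-SVP in the gas phase is 10.5 kcal/mol higher than counted from the separated molecules. Keep basis-set superposition in mind: with a double-zeta basis, partners that sit close use each other's basis functions, so the complex and the saddle point both come out a few kcal/mol too low relative to the separated molecules.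

Now keep the structures and swap the method: what happens to the count from the separated molecules? Side by side, with the saddle point and the minima on both sides kept as optimised at B3LYP-D3(BJ)/def2-SVP, the barrier in electronic energy above the separated molecules in the gas phase comes to 8.9 kcal/mol at B3LYP-D3(BJ)/def2-SVP, 13.9 kcal/mol at M06-2X/6-31G(d), 9.4 kcal/mol at PBE0-D3(BJ)/def2-SVP, 14.2 kcal/mol at PBE0-D3(BJ)/def2-TZVP and 17.5 kcal/mol at ωB97M-V/def2-TZVP. Set against the geometry's own level, in electronic energy in the gas phase, the change from B3LYP-D3(BJ)/def2-SVP to M06-2X/6-31G(d)//B3LYP-D3(BJ)/def2-SVP raises the barrier, counted from the separated molecules, by 5.0 kcal/mol. For the second comparison, in electronic energy in the gas phase, the change from B3LYP-D3(BJ)/def2-SVP to PBE0-D3(BJ)/def2-SVP//B3LYP-D3(BJ)/def2-SVP moves the barrier, counted from the separated molecules, by 0.5 kcal/mol: the two values count as about the same. For the third, in electronic energy in the gas phase, the change from B3LYP-D3(BJ)/def2-SVP to PBE0-D3(BJ)/def2-TZVP//B3LYP-D3(BJ)/def2-SVP raises the barrier, counted from the separated molecules, by 5.3 kcal/mol.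

Last question: how does the ring product sit against the complex at the reactant end? The step has a reaction energy of -20.2 kcal/mol between the minima at the two ends of the path, in electronic energy at B3LYP-D3(BJ)/def2-SVP in the gas phase. It shows a reaction energy of -25.2 kcal/mol between the minima at the two ends of the path, in electronic energy at ωB97M-V/def2-TZVP//B3LYP-D3(BJ)/def2-SVP in the gas phase.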